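`O=c1[nH]c(=O)ccn1CCC(N1CCC(CC1)[CH2:6][c:8]1n[nH][c:7](=[O:9])[n:5]1-[c:10]1[cH:3]ccc[c:1]1[F:4])=O`

A uracil ring sits at one end, joined through its ring nitrogen to an ethylene chain that ends in an amide carbonyl. That carbonyl sits on the nitrogen of a piperidine ring, and the piperidine carbon opposite this nitrogen carries a methylene, which leads to C8 of a triazolone ring. N5 of the triazolone bears a fluorophenyl ring through C10. Here is the whole molecule: `O=c1[nH]c(=O)ccn1CCC(N1CCC(CC1)[CH2:6][c:8]1n[nH][c:7](=[O:9])[n:5]1-[c:10]1[cH:3]ccc[c:1]1[F:4])=O`

The link to watch is N5-C10, the single bond between the triazolone and the fluorophenyl ring. What happens here is the passage of two joined aromatic rings through one plane. This note follows the fluorophenyl ring as it swings on that link, with the start and the end carrying the same bonds. The source of both energies and geometries is OrbMol v2 (a neural network potential). Of the four atoms beside the axis, C1 bears a fluorine, C3 bears a hydrogen, C8 bears a methylene carbon and C7 bears a carbonyl oxygen. In the flat form C8 lines up with C3, and C7 with C1. A second flat form, C8 beside C1, was left out.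

The drawing leaves several things open. How far does the twist go at each point? How near do the passing pairs of atoms come? Does the axis stretch as they pass, and does the ring tilt off its line? What does the passage cost, and does the end sit level with the start?

The potential stands in for ωB97M-V/def2-TZVPD. Take the shape along the path first. At the saddle point the twist of one ring against the other comes to 2°; it is about 75° at the start and about 80° at the end. The torsion C8-N5-C10-C1 measures 178° in the transition state. Where C8 passes C3, H6···H3 closes to 1.92 Å at the saddle. Where C7 passes C1, O9···F4 closes to 2.44 Å at the transition state. N5-C10 is 1.42 Å at the start, 1.44 Å at the saddle point and 1.42 Å at the end. At the saddle point the angle N5-C10-C3 comes to 120°; it is 121° at the start and 121° at the end. The energies come next. The measure is gas-phase electronic energy, from the starting form. Getting the fluorophenyl ring through this passage costs an 18.2 kcal/mol barrier. The barrier rests on one initial conformer. The end lies at 0.1 kcal/mol against the start, which counts as level.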